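`c1ccc([C@H:8]([F:3])[CH2:1][SiH3:2])nc1>>[F:3][SiH3:2].c1ccc([CH:8]=[CH2:1])nc1`

`CC(C)(C)[C@@H:8]([F:3])[CH2:1][SiH3:2]>>CC(C)(C)[CH:8]=[CH2:1].[F:3][SiH3:2]`

As drawn, from left to right, either reaction is a four-centre beta-elimination of a 2-substituted ethylsilane.

The single change between the two structures is the group on C8: a pyridine ring in the 2-pyridyl member, a tert-butyl group in the tert-butyl member. The rest of the two reactants is the same. Each is a two-carbon chain. C1 is a methylene carbon that bears a silyl group, with Si2 as its silicon. C8 bears one hydrogen, the fluorine F3 and the varied group. In both reactions, Si2-F3 forms, Si2-C1 breaks, C8-F3 breaks and C1-C8 rises to a double bond. The changed group is therefore attached directly to a reacting atom, C8. The pyridine ring has six atoms, five carbons and one nitrogen, and it is joined to the chain through a ring carbon next to that nitrogen. The tert-butyl group is a central carbon with three methyl groups, and that central carbon is the point of attachment. No bond inside either group changes. Each reaction gives two products. One is the same in both: fluorosilane, with F3 on Si2. The other is an alkene with C1 as its methylene end and the varied group on C8.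

Two barriers that lie 1.0 kcal/mol or less apart count as too close to call; electronic energy and the level B3LYP-D3(BJ)/def2-SVP apply to every barrier here; either member's barrier starts from the reactant at its lowest located minimum; no structure is optimised anew in the solvent model: the geometries are the gas-phase ones. In the gas phase, the 2-pyridyl member has a barrier of 34.8 kcal/mol and the tert-butyl member one of 32.2 kcal/mol; the gap is 2.6 kcal/mol, and the lower barrier is the tert-butyl member's. The barriers in a conductor-like polarizable continuum model of toluene are 32.4 kcal/mol for the 2-pyridyl member and 30.5 kcal/mol for the tert-butyl member: the tert-butyl member has the lower barrier, by 1.9 kcal/mol. Going from the gas phase to the conductor-like model of toluene, the barrier of the 2-pyridyl member moves by -2.4 kcal/mol, that of the tert-butyl member by -1.7 kcal/mol; taken as the tert-butyl member's barrier less the 2-pyridyl member's, the gap is -2.6 kcal/mol in the gas phase and -1.9 kcal/mol in the conductor-like model of toluene, a move of 0.7 kcal/mol. Taking the counted pairs of the class together, 176 pairs of 134 reactions, by size, the median move is 1.5 kcal/mol for a barrier and 0.5 kcal/mol for a gap, and eight gaps of ten move by 1.1 kcal/mol or less; of the 144 pairs whose gap is called in the gas phase, the order in the conductor-like model of toluene is the same in 134, the reverse in none and too close to call in 10; this pair is among those counted. For a further pair of this class, what the gap is in the gas phase serves as the estimate in the conductor-like model of toluene, and eight of ten stay within 1.1 kcal/mol of that; a barrier by itself moves by 1.5 kcal/mol in the median, at least twice as far as a gap (0.5 kcal/mol); these numbers leave aside how near the continuum model comes to the truth. Here the gap moves by 0.7 kcal/mol, which is within the allowance of 1.1 kcal/mol; the pair's order holds: the tert-butyl member has the lower barrier in the gas phase and in the conductor-like model of toluene.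

How often such an estimate holds was counted on some computed cases of the class; for further cases it may hold less often.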